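In `CO[B:8](OC)[CH2:4][C:5](c1ccc([N+](=O)[O-])cc1)=[O:2]>>CO[B:8](OC)[O:2][C:5](c1ccc([N+](=O)[O-])cc1)=[CH2:4]`, B8-O2 forms. In the same step, B8-C4 breaks. As drawn, from left to right, this step is a 1,3-shift of boron from carbon to oxygen in an alpha-boryl ketone. In the reactant, the boron atom B8 bears two methoxy groups and is bonded to the methylene carbon C4. C4 is bonded in turn to the carbonyl carbon C5, whose oxygen is O2. The four reacting atoms therefore stand as a chain in the order B8, C4, C5, O2. In the product, the same four atoms stand in the order C4, C5, O2, B8. B8 carries three oxygen atoms there, namely the two methoxy oxygens and O2, and O2 links the boron to C5. The product is an enol borate, with C4 as the methylene end of a terminal carbon-carbon double bond. The two remaining bonds of the original chain change with this exchange at boron: C4-C5 rises to a double bond, and C5-O2 drops to a single bond.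

The neighbours of each reacting atom can be counted from the drawn structures. B8 has three neighbours on either side of the arrow: two oxygens and C4 in the reactant, three oxygens in the product. C4 goes from four neighbours, two hydrogens with B8 and C5, to three, two hydrogens with C5. Its two hydrogens stay in place, so no hydrogen moves in this step. C5 keeps three neighbours throughout: O2, C4 and the carbon of an aryl ring. O2 goes from one neighbour to two.

The aryl group on C5 is a para-nitrophenyl group, present unchanged on both sides, with the nitro group para to the ring carbon bonded to C5. The formal charges of the molecule lie in that nitro group alone, a positive one on nitrogen and a negative one on one of its oxygens; B8, C4, C5 and O2 carry none. Reactant and product are isomers, with one molecule on each side of the arrow. What remains to be placed is the saddle point on the path between these two structures.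

Energies are electronic, at B3LYP-D3(BJ)/def2-SVP in the gas phase, counted from the minimum at the reactant end of the path; how far a bond has come means the share made of its change in Wiberg bond order between the path's two ends. 29.9 kcal/mol is the barrier, -10.5 kcal/mol the reaction energy. The saddle point in numbers: B8-O2 1.60 Å (bond order 0.62) and B8-C4 1.88 Å (bond order 0.50). At the saddle point the two forming and breaking bonds have come 52% of their way on the mean; its class, 32 steps computed alike, has a median of 52%, with eight of ten from 50% to 54%: this step lies inside that span. Halved at the median of their reaction energies, -14.0 kcal/mol, these steps show a median of 51% at the saddle points of the more downhill half and of 52% in the other half: within a point of each other: in this class the two halves do not part; this step is of the less downhill half. Beside two other classes computed alike, from the most downhill on, each with its median reaction energy and the median of how far the bonds have come at its saddle points: a hydride shift from boron to carbon in the Lewis adduct of a borane and a carbonyl compound, 85 steps: -37.5 kcal/mol, 10%; this step's class, 32 steps: -14.0 kcal/mol, 52%; a cheletropic loss of sulfur dioxide from a 3-sulfolene to a diene, 485 steps: +1.0 kcal/mol, 54%. In this step's class the bonds have come within 2 points of the class's median in eight of ten or more of the steps: so much to allow for on a next step of the class. At the more reliable ωB97M-V/def2-TZVP the median reaction energy for the cheletropic loss of sulfur dioxide from a 3-sulfolene to a diene would be about +14 kcal/mol in place of +1.0 kcal/mol.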